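I take the step as drawn: `c1cc(ccc1OC)[C@@H]1COc2[c:2](c(ccc2C1)OC)[O-:5].[Br:6][CH2:8]C=C>>[c:2]1(c(ccc2C[C@H](c3ccc(OC)cc3)COc12)OC)[O:5][CH2:8]C=C.[Br-:6]`.

The forecaster reasoned that the negative charge on O5 would spread into the ring. It thought this would make O5 a weaker nucleophile than an alkoxide oxygen. It expected a real barrier for that reason.

Now I read the drawing myself. O5 sits on C2 of the substrate. C8 carries Br6 in the allyl bromide. O5-C8 forms and C8-Br6 breaks. I commit to that.

As drawn, the step is an SN2 attack on an alkyl halide by an aryloxide.

Back to the forecaster. It reasoned that the vinyl group on C8 should ease the barrier below that of a simple primary bromide. It pictured the pi system overlapping with the forming and breaking bonds. It expected bromide to be a good leaving group. The forecaster reasoned that the step should release energy, since a carbon-oxygen bond would be gained and the charge would land on bromide. It concluded that the transition state should be somewhat early. It expected C8-Br6 to be stretched beyond its normal length. It also expected O5-C8 to be long beside a normal ether bond.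

Now I need numbers.

Both energies and geometries are those of a neural network potential named OrbMol v2.

One convention covers the energies: barriers count from the two partners' complex, in gas-phase electronic energy, if nothing else is said.

How high is the step? The calculation gives a 10.7 kcal/mol barrier. The blind forecast of 12.0 kcal/mol for the barrier ended up 1.3 kcal/mol too high. The path started from one initial conformer.

Next I go to the bonds. Bond orders (Wiberg) and charges stem from GFN2-xTB.

I take the new bond. The optimised structures have O5-C8 at 1.44 Å at the product end of the path and O5-C8 at 2.12 Å at the transition state. The guess of 2.04 Å for O5-C8 turned out 0.08 Å too short.

Its strength at the saddle point is my next question, and the answer is a bond order of 0.27 for O5-C8. I ask about the neighbouring bond too, and I find a bond order of 1.34 for C2-O5.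

Where does the charge go? I note that the substrate has given up charge at the saddle point. I note as well that the allyl bromide has taken up charge at the transition state.

One bond remains, the one that breaks. Its computed bond order is the first thing I write down: a bond order of 0.48 for C8-Br6 at the saddle. For its length I set two pictures side by side, with C8-Br6 measuring 1.98 Å at the path's reactant end and C8-Br6 at 2.42 Å at the transition state. The guess of 2.35 Å for C8-Br6 was 0.07 Å too short. The potential stands in for ωB97M-V in def2-TZVPD.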